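`C1CC1[N+:1](=[CH2:5])[O-:9].FC(F)C[C:7]#[CH:4]>>FC(F)C[C:7]1=[CH:4][O:9][N:1](C2CC2)[CH2:5]1`

`COC(=O)C[N+:1](=[CH2:5])[O-:9].FC(F)C[C:7]#[CH:4]>>COC(=O)C[N:1]1[CH2:5][C:7](CC(F)F)=[CH:4][O:9]1`

Read from left to right, both reactions drawn here are of one class: each is a 1,3-dipolar cycloaddition of a nitrone to an alkyne.

The cyclopropyl member and the (methoxycarbonyl)methyl member share the alkyne and the nitrone unit. The alkyne is terminal: C4 carries hydrogen, and C7 carries a difluoroethyl chain, a methylene joined to a carbon bearing two fluorines. In the nitrone unit, C5 is a methylene end, double-bonded to N1. N1 has a formal positive charge and a single bond to O9, which has a formal negative charge.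

In both members two bonds form: C5-C7 and O9-C4. No bond breaks as drawn. C5-N1 drops to a single bond, and the triple bond C7-C4 becomes a double bond.

The one group that differs stands on N1. In the cyclopropyl member it is a three-membered carbon ring, attached through one ring carbon. In the (methoxycarbonyl)methyl member it is a methylene carrying a methyl ester. N1 forms no new bond itself, and it sits next to C5 and O9, which each do.

Each product is a neutral ring of five atoms: O9, N1, C5, C7 and C4. Its double bond lies between C7 and C4, and the difluoroethyl chain stays on C7.

Both levels use one set of geometries, optimised at B3LYP-D3(BJ)/def2-SVP; which barrier is the lower is said only for gaps over 1.0 kcal/mol; the barriers are given in electronic energy, in the gas phase; for either member a barrier is the height above the separated molecules.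

The barriers at B3LYP-D3(BJ)/def2-SVP are 8.3 kcal/mol for the cyclopropyl member and 3.6 kcal/mol for the (methoxycarbonyl)methyl member: the two lie 4.7 kcal/mol apart, and the (methoxycarbonyl)methyl member has the lower barrier.

At B3LYP-D3(BJ)/def2-TZVP the calculation gives 13.6 kcal/mol for the cyclopropyl member and 10.3 kcal/mol for the (methoxycarbonyl)methyl member: the two lie 3.3 kcal/mol apart, and the (methoxycarbonyl)methyl member has the lower barrier.

From B3LYP-D3(BJ)/def2-SVP to B3LYP-D3(BJ)/def2-TZVP the cyclopropyl member's barrier moves by +5.3 kcal/mol and the (methoxycarbonyl)methyl member's by +6.7 kcal/mol; the (methoxycarbonyl)methyl member's barrier less the cyclopropyl member's makes a gap of -4.7 kcal/mol before the change and of -3.3 kcal/mol after, a move of 1.4 kcal/mol.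

Over 266 counted pairs, made of 274 reactions of this class, the median size of a barrier's move is 4.9 kcal/mol, that of a gap's move 0.4 kcal/mol; 0.8 kcal/mol or less is the move of eight gaps in ten; where the gap is called at B3LYP-D3(BJ)/def2-SVP, in 183 pairs, the order holds at B3LYP-D3(BJ)/def2-TZVP in 165, turns in none and is too close to call in 18; this pair is one of those counted.

With a further pair of the class in view, the gap at B3LYP-D3(BJ)/def2-SVP carries over to B3LYP-D3(BJ)/def2-TZVP as it is, within 0.8 kcal/mol in eight cases of ten; the barriers themselves move at least twice as far: 4.9 kcal/mol in the median against 0.4 kcal/mol; these numbers leave aside how near either level comes to the truth.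

Worked on this pair: a move of 1.4 kcal/mol, beyond the allowance of 0.8 kcal/mol; the (methoxycarbonyl)methyl member has the lower barrier at B3LYP-D3(BJ)/def2-SVP and at B3LYP-D3(BJ)/def2-TZVP alike: the order holds.

How often such an estimate holds was counted on some computed cases of the class; for further cases it may hold less often.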